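Two bonds have to be made in `COC[N:3]=[N+:7]=[N-:4].C1[CH:5]=[CH:6]1>>COC[N:3]1[N:7]=[N:4][C@@H:6]2C[C@H:5]12`: N3-C5 and N4-C6. No connection between two atoms has to be broken; the drawing asks instead for two reductions of bond order, in which N3-N7 drops to a single bond and C5-C6 drops to a single bond. The left partner is an azide. Its chain of three nitrogens runs from N3, which carries the methoxymethyl group, through N7, which bears the formal positive charge, to N4, which bears the formal negative charge. The right partner is cyclopropene, a three-membered ring of C5, C6 and one methylene carbon, with the double bond between C5 and C6. C5 and C6 each carry one hydrogen and each is joined to the methylene carbon, so the drawing gives the same connectivity whichever alkene carbon takes N3. The two ends of the azide differ: N3 bears a carbon substituent and N4 bears none. In the product, N3 is bonded to three atoms: the methylene carbon of the methoxymethyl group, N7 and C5. N4 is bonded to N7 and C6. N7-N4 is drawn as a double bond on both sides of the arrow, and the product carries no formal charges. The new ring has five members, N3, N7, N4, C6 and C5, and it shares the bond between C5 and C6 with the three-membered ring, so the product is a fused bicycle. C5 and C6 are stereocentres in the product as drawn. The two new bonds belong to one step with one saddle point. At that saddle point the reacting atoms form a ring of five atoms.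

Energies are electronic, at B3LYP-D3(BJ)/def2-SVP; the barrier is counted from the complex of the two partners; each number in a solvent rests on single points at the gas-phase geometries and is set against the gas phase; 0.5 kcal/mol or less counts as about the same. The calculation gives this step a barrier of 12.5 kcal/mol in the gas phase. For acetonitrile, the conductor-like model raises the barrier by 0.5 kcal/mol; SMD raises it by 0.1 kcal/mol: both count as about the same as in the gas phase. For toluene, the conductor-like model raises the barrier by 0.3 kcal/mol; SMD lowers it by 0.1 kcal/mol: both count as about the same as in the gas phase. Acetonitrile and toluene leave the barrier about where the other does, 0.2 kcal/mol apart, both in the conductor-like model. The charges are IAO charges. The labelled atoms are the azide nitrogens N3, N7 and N4 and the alkene carbons C5 and C6, and the bonds that change at them are N3-C5 and N4-C6, which form, N3-N7 and C5-C6, which drop to single bonds, and N7-N4, drawn double on both sides. Signs aside, the labelled atoms bear 0.21 e less charge at the transition state than at the reactant end of the path. Of every 100 steps computed alike whose labelled atoms bear over 0.10 e less charge, signs aside, at the transition state, acetonitrile in the conductor-like model lowers the barrier in 31, leaves it about the same in 36 and raises it in 33: this step is one of the 36 with about the same barrier; in SMD acetonitrile leaves this step's barrier about the same.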